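Let us begin with what the forecaster has on the board: the drawn structures, the bonds that change, the level and the medium. It has no energy and no length from the calculation. We write the reaction up as drawn, with the substrate and the dimethylaminomethyl radical on the left: `[CH2:1]=[C:9]1C[C@]23[C@]4([C@H](C[C@H](C4(C)C)[C@]2(O3)c2c1cccc2)OC(=O)[C@@H]([C@H](c1ccsc1)NC(=O)OCC)O)C.[CH2:5][N:3](C)C>>C1[C@@]23[C@]4([C@H](C[C@H](C4(C)C)[C@@]3(c3ccccc3[C:9]1[CH2:1][CH2:5][N:3](C)C)O2)OC([C@H](O)[C@@H](NC(=O)OCC)c1ccsc1)=O)C`. The step is an attack of a carbon radical on the methylene end of a vinyl arene. In the drawing C1 is the methylene carbon of the exocyclic double bond. Its partner C9 is a ring carbon joined to the fused benzene ring, and C5 is the radical carbon on N3. Further out, the substrate carries an epoxide ring and an ester side chain. C1-C5 forms, C1-C9 becomes a single bond, and the product bears its unpaired electron on C9.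

Now we follow the forecaster's thinking. The forecaster reasoned that attack at the exposed end of the double bond would leave the framework, the epoxide and the ester side chain with little direct effect. It expected the nitrogen lone pair to make the radical strongly nucleophilic and to raise the intrinsic barrier slightly. The forecaster argued that polar donation into the aryl-conjugated alkene would offset some of that rise. The forecaster expected a clearly exothermic step because a new carbon-carbon single bond would replace the pi bond and the new radical would be benzylic. It concluded that the transition state should be early, with a long forming bond. It assumed that dispersion contact would keep the two partners close and that part of this gain would be given up at the saddle point. The forecaster thought that stiffening soft motions would add a further free-energy cost.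

Now we turn to the calculation. The scale is gas-phase free energy (low modes treated after Grimme, at 298 K and 1 atm), from the two partners' complex. Both geometries and energies were computed with a neural network potential named OrbMol v2.

How high does the barrier lie? For this addition we read a barrier that comes to 5.8 kcal/mol, and the blind forecast of 7.5 kcal/mol for the barrier was 1.7 kcal/mol too high. The step as a whole comes with a -20.1 kcal/mol reaction energy between the minima at either end. The barrier counts from a single conformer and arrangement of the partners, and a lower one may exist.

Next we take the bonds around the reacting carbons. The computation returns a C1-C9 length of 1.33 Å at the start of the path, beside an N3-C5 distance of 1.37 Å at the reactant end of the path. Next comes a C1-C9 distance of 1.36 Å at the saddle, with an N3-C5 distance of 1.36 Å in the transition structure. Then we read a C1-C9 distance of 1.50 Å at the end of the path, with an N3-C5 length of 1.45 Å at the product end. The new bond measures a C1-C5 distance of 1.55 Å in the path's last minimum. The same bond shows C1-C5 at 2.36 Å in the transition structure, and the forecast of 2.33 Å for C1-C5 came out 0.03 Å too short. The potential was built to copy ωB97M-V/def2-TZVPD.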